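Question: in the reaction `CC(C)(C)O[C:5]1=[CH:9][C@H:2](C)[N:3]=[N:6][CH2:4]1>>CC(C)(C)O[C:5](/[CH:9]=[CH:2]/C)=[CH2:4].[N:6]#[N:3]`, which bonds change between which atoms, and what does each reacting atom bear?

C5 bears the tert-butoxy group through its oxygen and has a double bond to C9, which bears one hydrogen. C2, next to C9, bears a methyl group and one hydrogen and is the stereocentre of the reactant. C4 bears two hydrogens. N3 and N6 bear no substituent, and a double bond joins them. The reactant `C[C@H:2]1[CH:9]=[C:5](OC(C)(C)C)[CH2:4][N:6]=[N:3]1` is a six-membered ring of four carbons and two nitrogens. Around the ring the atoms run C5, C9, C2, N3, N6, C4, and C4 closes back on C5. C2 is thus bonded to N3, and C4 to N6.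

As drawn, from left to right, this step is a retro-Diels-Alder loss of dinitrogen from a 3,6-dihydropyridazine to a diene.

Each of the six ring bonds changes. C2-N3 breaks and C4-N6 breaks, and these are the two bonds that join the nitrogen pair to the carbons. C2-C9 rises to a double bond, C5-C4 rises to a double bond, and C9-C5 drops to a single bond. N6-N3 rises to a triple bond, and this pair of atoms leaves as dinitrogen, `N#N`. The four ring carbons remain as the open chain of the diene `[CH2:4]=[C:5](/[CH:9]=[CH:2]/C)OC(C)(C)C`. In it, C4 is a terminal methylene on C5, and C5 still bears the tert-butoxy group. C2 is now an alkene carbon with its methyl group and one hydrogen, and its stereocentre is gone. The new C2-C9 double bond is drawn trans, with the methyl group and C5 on opposite sides.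

Counted from the reactant at its lowest located minimum; in this class one molecule passes through the saddle point; all at B3LYP-D3(BJ)/def2-SVP, geometries and harmonic frequencies too, as an ideal gas at 298.15 K and 1 atm. A Gibbs free energy of activation adds to the electronic barrier the changes in zero-point energy, thermal enthalpy and, times minus the temperature, entropy. In electronic energy 9.4 kcal/mol, in free energy 6.9 kcal/mol: this reaction's correction comes to -2.5 kcal/mol. By itself the entropy term is -0.4 kcal/mol: on one molecule's way to the saddle point, translation and nearly all rotation stay as they were. 337 reactions counted for the class: a median correction of -1.9 kcal/mol, four in five between -2.3 kcal/mol and -1.3 kcal/mol; here it lies under that range. Among these reactions a correction of -1.9 kcal/mol brought the electronic barrier to the one in free energy, within a margin of 0.6 kcal/mol, in at least four cases in five. For this reaction the median correction gives 7.5 kcal/mol, the computed barrier 6.9 kcal/mol: a gap of 0.6 kcal/mol, inside the margin; the margin is the longer of that range's two sides from the median, so a reaction beyond the end nearer the median can still lie inside it.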